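`N[C:7]1=[CH:1][C:2](=O)[CH2:3]1`

Student: If a paper quotes one barrier for the opening of this aminocyclobutenone, how much does that number depend on the level it was taken at?

Tutor: Start with the ring in which the bonds change. At the saddle point the reacting atoms C7, C1, C2 and C3 form a ring of four atoms. The reactant is `N[C:7]1=[CH:1][C:2](=O)[CH2:3]1`. C7 carries the amino group, C1 is the ring carbon with one hydrogen, C2 is the carbonyl carbon, and C3 is the methylene carbon that links C2 back to C7. The product is `N[C:7]([CH:1]=[C:2]=O)=[CH2:3]`, an open chain.

Now read the changes off the two drawings. C3-C2 breaks. C3-C7 rises to a double bond, which leaves C3 as a terminal methylene end. C7-C1 drops to a single bond. C2-C1 rises to a double bond, and C2 keeps its double bond to oxygen. The whole step is `N[C:7]1=[CH:1][C:2](=O)[CH2:3]1>>N[C:7]([CH:1]=[C:2]=O)=[CH2:3]`.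

The saddle point and the minima on both sides of it were optimised at one level, and every other level is a single point on those same structures. Before any energy, the convention: the level is B3LYP-D3(BJ)/def2-SVP in the gas phase and the energies are given in electronic energy, unless something else is named; a barrier is counted from the minimum at the reactant end of the path.

That leaves two questions. What does the barrier do when the energies on these structures are taken at each of the other two levels? And how high is the barrier itself at each of the three?

The shifts come before the barriers. For the level that keeps the same basis set, going from B3LYP-D3(BJ)/def2-SVP to B3LYP/def2-SVP//B3LYP-D3(BJ)/def2-SVP, in electronic energy in the gas phase, moves the barrier, counted from the minimum at the reactant end of the path, by 0.6 kcal/mol, which counts as about the same. For the remaining level, going from B3LYP-D3(BJ)/def2-SVP to ωB97M-V/def2-TZVP//B3LYP-D3(BJ)/def2-SVP, in electronic energy in the gas phase, raises the barrier, counted from the minimum at the reactant end of the path, by 2.5 kcal/mol.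

With the shifts in hand, we can turn to the barriers, taken in the same order of levels. For this ring opening the calculation finds that the barrier in electronic energy above the minimum at the reactant end of the path in the gas phase, always with the saddle point and the minima on both sides as optimised at B3LYP-D3(BJ)/def2-SVP, comes to 23.1 kcal/mol at B3LYP-D3(BJ)/def2-SVP, 23.6 kcal/mol at B3LYP/def2-SVP and 25.6 kcal/mol at ωB97M-V/def2-TZVP.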